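`[CH:6]#[N+:3][O-:8].CC(C)(C)[C:7](c1ncco1)=[S:2]>>CC(C)(C)[C@:7]1(c2ncco2)[O:8][N:3]=[CH:6][S:2]1`

`Br[C:6]#[N+:3][O-:8].CC(C)(C)[C:7](c1ncco1)=[S:2]>>CC(C)(C)[C@@:7]1(c2ncco2)[O:8][N:3]=[C:6](Br)[S:2]1`

The two reactions shown share their class: either one, taken from left to right as drawn, is a 1,3-dipolar cycloaddition of a nitrile oxide to a thiocarbonyl group.

Both the hydrogen member and the bromo member have the same thiocarbonyl compound on the left-hand side: C7 carries a tert-butyl group and an oxazole ring and is double-bonded to S2. Its partner on the left-hand side of each reaction is a nitrile oxide, a chain of C6, N3 and O8 with C6 triple-bonded to N3, N3 singly bonded to O8, a formal positive charge on N3 and a formal negative charge on O8. The right-hand side of each reaction holds one molecule, with a five-membered ring of the atoms C7, O8, N3, C6 and S2. The bonds change alike in the two members. The new bonds are C6-S2 and O8-C7, and these two close the ring. C6-N3 drops to a double bond, S2-C7 drops to a single bond, and the formal charges on N3 and O8 are gone. The one group that is changed stands on C6: a hydrogen atom in the hydrogen member, a bromine atom in the bromo member. On the left-hand side this group is bonded to C6 at the end of the nitrile oxide chain. On the right-hand side it is bonded to C6 as a ring atom between N3 and S2. On each side, then, it sits directly on an atom whose bonds change.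

At neither level is a structure relaxed again: reactants and products stand as optimised at B3LYP-D3(BJ)/def2-SVP; both reaction energies are defined alike: the difference between the separate, relaxed molecules of the two sides, with the left-hand side subtracted; two reaction energies within 1.0 kcal/mol of each other are too close to call; otherwise the more negative one is named as the lower; only the level changes; the reaction energies stay electronic and in the gas phase.

At B3LYP-D3(BJ)/def2-SVP, -37.7 kcal/mol is computed as the reaction energy of the hydrogen member, -43.0 kcal/mol as that of the bromo member; the difference comes to 5.3 kcal/mol, and the lower value belongs to the bromo member.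

At B3LYP-D3(BJ)/def2-TZVP the hydrogen member shows a reaction energy of -34.8 kcal/mol, the bromo member one of -40.9 kcal/mol; the two differ by 6.1 kcal/mol, with the bromo member the lower.

On paper, the bromo member's reaction forwards and the hydrogen member's backwards add up to an exchange, whose energy is the bromo member's reaction energy less the hydrogen member's.

Putting B3LYP-D3(BJ)/def2-TZVP in place of B3LYP-D3(BJ)/def2-SVP shifts the hydrogen member's reaction energy by +2.9 kcal/mol and the bromo member's by +2.1 kcal/mol; with its sign, the difference is -5.3 kcal/mol before and -6.1 kcal/mol after the change, 0.8 kcal/mol apart.

From 59 reactions of this class 83 pairs were formed and counted: this change of level shifts a reaction energy by 2.0 kcal/mol and the difference within a pair by 0.5 kcal/mol, median sizes; in eight pairs out of ten the difference changes by at most 0.8 kcal/mol; 55 pairs can be ranked at B3LYP-D3(BJ)/def2-SVP, and at B3LYP-D3(BJ)/def2-TZVP the ranking is unchanged in 50, reversed in none and lost, as too close, in 5; this pair was itself counted.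

Looking ahead to the next pair of this class, take the difference at B3LYP-D3(BJ)/def2-TZVP to be its value at B3LYP-D3(BJ)/def2-SVP: within 0.8 kcal/mol of that value eight times out of ten; the lower member stays the lower in 50 of 55 pairs that can be ranked; one reaction energy alone shifts by 2.0 kcal/mol in the median, at least double the 0.5 kcal/mol of a difference; whether either level is right in itself, these counts do not say.

Held against that rule, this pair's difference changes by 0.8 kcal/mol, within the rule's 0.8 kcal/mol; the ranking is the same both times: the bromo member lies lower at B3LYP-D3(BJ)/def2-SVP and at B3LYP-D3(BJ)/def2-TZVP.

How often such an estimate holds was counted on some computed cases of the class; for further cases it may hold less often.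

The reaction energies are better taken from ωB97M-V/def2-TZVP, which on the same geometries gives -45.6 kcal/mol for the hydrogen member and -52.1 kcal/mol for the bromo member.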